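`Clc1ccc([C:8]#[N+:9][S-:6])cc1.CO[C:3]#[CH:7]`

The bonds to be made are C8-C7 and S6-C3, in the reaction as drawn: `Clc1ccc([C:8]#[N+:9][S-:6])cc1.CO[C:3]#[CH:7]>>CO[c:3]1[s:6][n:9][c:8](-c2ccc(Cl)cc2)[cH:7]1`. No bond is cut in two: C8-N9 and C7-C3, each drawn triple on the reactant side, are ring bonds on the product side, still joining the same atoms. As drawn, from left to right, this step is a 1,3-dipolar cycloaddition of a nitrile sulfide to an alkyne.

The first reactant, `[S-][N+]#Cc1ccc(Cl)cc1`, is the nitrile sulfide. With its labels, `Clc1ccc([C:8]#[N+:9][S-:6])cc1`, it shows a chain of three reacting atoms, C8, N9 and S6. C8 is triply bonded to N9, N9 carries a formal positive charge, and the terminal atom S6 carries a formal negative charge. The only substituent on this chain stands on C8: a para-chlorophenyl group, whose chlorine sits on the ring carbon opposite the point of attachment.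

The second reactant, `C#COC`, is methoxyethyne, labelled `CO[C:3]#[CH:7]`. Its two reacting atoms are the carbons of the triple bond. C3 bears the methoxy group, joined through oxygen, and C7 is the terminal carbon and bears a hydrogen.

The pairing of the ends is fixed by the drawing. C8-C7 forms between the aryl-bearing carbon of the nitrile sulfide and the hydrogen-bearing carbon of the alkyne. S6-C3 forms between the negatively charged sulfur and the methoxy-bearing carbon.

The product, `COc1cc(-c2ccc(Cl)cc2)ns1`, is an isothiazole, a five-membered ring that holds one sulfur and one nitrogen as neighbours and three carbons. Its labelled form, `CO[c:3]1[s:6][n:9][c:8](-c2ccc(Cl)cc2)[cH:7]1`, can be read around the ring: S6, N9, C8, C7, C3, and back to S6. Every substituent stays where it began. C8 keeps the para-chlorophenyl group and now stands between N9 and C7. C7 keeps its hydrogen and stands between C8 and C3. C3 keeps the methoxy group and stands between C7 and S6, so oxygen and sulfur both sit on that one ring carbon. The formal charges on N9 and S6 of the reactant are absent from the drawn product, which is neutral at every atom.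

Counted from the complex of the two partners, the energies are electronic, at B3LYP-D3(BJ)/def2-SVP in the gas phase; how far a bond has come is measured by the share made of its change in Wiberg bond order from end to end of the path. The step has a barrier of 15.9 kcal/mol and a reaction energy of -79.1 kcal/mol. The saddle point in numbers: C8-C7 2.34 Å (bond order 0.21) and S6-C3 2.72 Å (bond order 0.20). 18%: so far, on the mean, the two forming bonds have come at the saddle point; over 205 steps of the class, computed alike, the median is 18%, and the middle eight tenths run from 16% to 20%: this step lies inside that span. Up to a reaction energy of -75.4 kcal/mol, their median, these steps make up the more downhill half, with saddle points at a median of 17%; the other half at 19%: in this class the bonds have come less far at the saddle points of the more downhill steps; this step is of the more downhill half. The 87 classes computed alike, cut in three by their median reaction energies: in the most downhill third (-107.9 kcal/mol to -31.5 kcal/mol) the classes' saddle points lie at a median of 27%, in the middle third at 39%, in the third at the uphill end (-9.5 kcal/mol to +39.7 kcal/mol) at 51%; this step's class, at -75.4 kcal/mol, is of the first third; for related steps textbooks know this direction, the more downhill the earlier the saddle point, as the Hammond postulate. In this step's class the bonds have come within 2 points of the class's median in eight of ten or more of the steps: so much to allow for on a next step of the class; less far the more downhill that next step is. With the geometries unchanged, a better level, ωB97M-V/def2-TZVP, gives this step a reaction energy of -87.7 kcal/mol. At ωB97M-V/def2-TZVP the median reaction energy for this step's class would be about -83 kcal/mol in place of -75.4 kcal/mol.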